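Reading `C[C:4](=[CH2:7])[CH-:3][N+:2](c1cccc([N+](=O)[O-])c1)=[CH2:9]>>C[C:4]1=[CH:3][N:2](c2cccc([N+](=O)[O-])c2)[CH2:9][CH2:7]1`, the bond to make is C9-C7, and no pair of bonded atoms comes apart. The step drawn here, read from left to right, is a 1,5-electrocyclisation of a C-vinyl azomethine ylide.

On the left stands a single open-chain molecule whose backbone runs C7, C4, C3, N2, C9: four carbons and one nitrogen. C7 and C9 are the two methylene ends of that chain. C7 is double-bonded to C4, and C9 is double-bonded to N2. C4 carries a methyl group as its third substituent. C3, between C4 and N2, has one hydrogen and a formal minus charge. N2 has a formal plus charge, and its third substituent is a phenyl ring with a nitro group meta to the ring carbon attached to N2.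

On the right stands a single molecule built on a five-membered ring of four carbons and one nitrogen, closed by the link between the two former methylene ends. C3-C4 rises to a double bond, and this ring double bond has the methyl group on C4 and a hydrogen on C3. N2-C9 drops to a single bond. C4-C7 drops to a single bond. N2 and C3 carry no formal charge in the product, and N2 is a ring nitrogen bonded to C3, C9 and the nitrophenyl ring.

The comparison is of electronic energies in the gas phase; both levels are run on one set of geometries, from B3LYP-D3(BJ)/def2-SVP; each reaction energy is taken between the reactant and the product, each at its lowest located minimum. This step's reaction energy reads -50.3 kcal/mol at M06-2X/def2-TZVP and -52.1 kcal/mol at ωB97M-V/def2-TZVP; the shift is -1.8 kcal/mol. Over 124 counted steps of this class, shifts run from -4.4 kcal/mol to -2.1 kcal/mol in eight cases of ten, with a median of -3.5 kcal/mol; among those counted, this step lies over that span. With a further step of this class in hand, take 3.5 kcal/mol off its reaction energy at M06-2X/def2-TZVP to estimate the one at ωB97M-V/def2-TZVP; the margin is 1.4 kcal/mol, as far as that span reaches from the median; what the margin covers is the shift's spread among the counted steps, not the error of either level. Applied to this step, the rule turns -50.3 kcal/mol into -53.8 kcal/mol (less 3.5 kcal/mol), where ωB97M-V/def2-TZVP gives -52.1 kcal/mol; 1.7 kcal/mol apart, outside the margin.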